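How high is the barrier for this step, `c1(cc(ccc1C(=O)N[c:7]1ccc([c:2](C(=O)Nc2ccc(C)cc2)[cH:3]1)N1CCCCC1)C(O)=O)C(=O)O.[CH3:1]>>N(c1ccc(cc1)C)C(=O)[C:2]1C(N2CCCCC2)=CC=[C:7]([C@H:3]1[CH3:1])NC(=O)c1ccc(C(O)=O)cc1C(O)=O`, and how long is the forming bond at the saddle point?

The forecaster's first thought on seeing the structures was that C3 should become tetrahedral when the methyl radical bonds to it. In kind, the step is an addition of a small carbon radical to a carbon of a six-membered aromatic ring. As drawn, C3 carries a hydrogen and sits between C2 and C7. In the product it carries the methyl carbon C1 as well, and C3-C1 is the one new bond. No bond breaks in the drawing, while C2-C3 and C3-C7 drop to single bonds.

Now let us follow the forecaster's reasoning. It reasoned that the spin would land on C2, on C7 and on the ring carbon para to C3. The forecaster argued that the new sigma bond should offset the cost to the ring. It expected the carbonyl group on C2 and the nitrogen on C7 to stabilise that spin, and it thought that this should lower the barrier slightly below that of plain benzene. The forecaster judged that the piperidine group would have little direct effect. The forecaster assumed that the two substituents flanking C3 should hinder a small radical only slightly. It reasoned that polar effects should be weak. The forecaster expected some dispersion attraction from the large substrate to lower the electronic barrier a little further. It expected the forming bond to be long at the transition state, since the addition should release energy. The forecaster concluded with one figure for the barrier and one for that bond.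

Turn to the energies: barriers count from the separated molecules, in gas-phase electronic energy. The neural network potential OrbMol v2 gave the geometries and energies.

The height of the step comes out as a barrier of 6.6 kcal/mol. The blind guess of 6.5 kcal/mol for the barrier turned out 0.1 kcal/mol too low. For the whole step the calculation shows a reaction energy of -19.1 kcal/mol between the separated, relaxed molecules of the two sides. A single initial conformer lies behind the barrier.

Now the geometry, beginning with the ring around C3, which has C2-C3 of length 1.39 Å at the path's reactant end beside C3-C7 at 1.39 Å at the path's start. The saddle point shows a C2-C3 separation of 1.42 Å in the transition structure beside C3-C7 measuring 1.41 Å at the transition state. Then come a C2-C3 distance of 1.52 Å at the product end of the path and a C3-C7 distance of 1.50 Å at the end of the path. The new bond shows a C3-C1 distance of 1.55 Å at the path's product end. You asked about the forming bond, and the computed structure has C3-C1 measuring 2.17 Å in the transition state. The guess of 2.30 Å for C3-C1 was 0.13 Å too long. The potential approximates ωB97M-V in def2-TZVPD. To agree with DFT on like steps, the energy of the separated reactants was raised by four tenths of a kcal/mol.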